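`CS(=O)(=O)/[CH:6]=[CH:1]/C.CC(C)[C:7](=[O:4])[O:10][OH:2]>>CS(=O)(=O)[C@H:6]1[C@H:1](C)[O:2]1.CC(C)[C:7]([OH:4])=[O:10]`

`C/[CH:1]=[CH:6]/C.CC(C)[C:7](=[O:4])[O:10][OH:2]>>C[C@@H:1]1[C@@H:6](C)[O:2]1.CC(C)[C:7]([OH:4])=[O:10]`

The two reactions shown share their class: either one, taken from left to right as drawn, is an epoxidation of an alkene by a peracid (the Prilezhaev reaction).

The methylsulfonyl member and the methyl member share their peracid on the left-hand side and the carboxylic acid derived from it on the right-hand side. The second molecule on each left-hand side is an alkene with a double bond between C1 and C6. The second molecule on each right-hand side is an epoxide, a three-membered ring of two carbons and one oxygen. In both members, the right-hand side has three bonds that the left-hand side lacks: C1-O2 and C6-O2, which close the ring on O2, and H2-O4, which places H2 on the former carbonyl oxygen O4. Two bonds are gone: O2-H2 and O2-O10. C1-C6 drops to a single bond. O10-C7 rises to a double bond, and C7-O4 drops to a single bond, so O10 is the carbonyl oxygen of the carboxylic acid and O4 its hydroxyl oxygen. One group is changed: C6 carries a methylsulfonyl group, bonded through sulfur, in the methylsulfonyl member and a methyl group in the methyl member. On the left-hand side this group sits on the alkene carbon C6, on the right-hand side on the ring carbon C6: on each side, on an atom whose bonds change.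

The same structures, those optimised in the gas phase, are used in both media; the level B3LYP-D3(BJ)/def2-SVP and electronic energy are common to the four reaction energies; one definition serves both members: right-hand side less left-hand side, taken between the separate, relaxed molecules of the two sides; a difference of 1.0 kcal/mol or less is too close to call; above that, the lower reaction energy is the more negative or less positive one. The reaction energies in the gas phase are -48.0 kcal/mol (the methylsulfonyl member) and -50.0 kcal/mol (the methyl member); the two differ by 2.0 kcal/mol, with the methyl member the lower. In a conductor-like polarizable continuum model of acetonitrile the reaction energy of the methylsulfonyl member is -48.8 kcal/mol and that of the methyl member -53.0 kcal/mol; the difference comes to 4.2 kcal/mol, and the lower value belongs to the methyl member. The methyl member's reaction energy less the methylsulfonyl member's equals the energy of an exchange on paper, in which the methyl member's reaction runs forwards and the methylsulfonyl member's backwards. Putting the conductor-like model of acetonitrile in place of the gas phase shifts the methylsulfonyl member's reaction energy by -0.8 kcal/mol and the methyl member's by -3.0 kcal/mol; that takes the difference from -2.0 kcal/mol to -4.2 kcal/mol: a change of 2.2 kcal/mol. The count for this class covers 570 pairs built from 412 reactions: a reaction energy shifts by 2.7 kcal/mol in the median, a difference by 0.3 kcal/mol (sizes only); eight in ten differences change by 0.8 kcal/mol at most; a lower member can be named in the gas phase in 314 pairs: in the conductor-like model of acetonitrile the same member is lower in 288, the other in none, and the call is too close in 26; this pair was itself counted. If a further pair from the class is to be judged, take the difference in the conductor-like model of acetonitrile to be its value in the gas phase: within 0.8 kcal/mol of that value eight times out of ten; of the 314 ranked pairs the ranking survives in 288; single reaction energies are shifted at least twice as much, 2.7 kcal/mol against 0.3 kcal/mol in the median; the counts compare one setting with the other and give no verdict on the continuum model. Carried over unchanged, this pair's difference would be off by 2.2 kcal/mol, outside the 0.8 kcal/mol allowed; and the methyl member keeps the lower reaction energy from the gas phase to the conductor-like model of acetonitrile.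

How often such an estimate holds was counted on some computed cases of the class; for further cases it may hold less often.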